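`[H]/N=C1/CC[CH2:1][O:2]1`

Start at the reacting end of the ring: C1 is a methylene carrying H1a and H1b, bonded on one side to O2 and on the other to a further ring methylene, while O2 is the ring oxygen, and its second neighbour is the ring carbon bearing the exocyclic imine group, with its own hydrogen on nitrogen. Drawn out, the step is `[H]/N=C1/CC[CH2:1][O:2]1>>[H][H].[H]/N=C1/CC[C-:1]=[O+:2]1`. In this step a hydrogen-hydrogen bond forms, two carbon-hydrogen bonds break and a carbon-oxygen single bond becomes a double bond; the steps of its class, steps that start from one molecule, taken from two public data sets and computed anew, all share this pattern of bonds between the same elements. The class takes in which changing bonds share an atom and leaves out all else in a structure; in size the members go up to 8 non-hydrogen atoms. The starting molecule is a five-membered ring of four carbons and one oxygen, and it is the whole reactant side; the product side has two molecules. C1-H1a and C1-H1b break, both at C1, and H1a-H1b forms between the two hydrogens they held, giving dihydrogen as a separate molecule. At the saddle point C1, H1a and H1b make a three-membered ring, with O2 outside it. In the ring product C1 bears no hydrogen and carries a formal negative charge, C1-O2 rises to a double bond, and O2 carries a formal positive charge. The two barriers are taken from the minimum at the reactant end of the path; one level serves throughout, B3LYP-D3(BJ)/def2-SVP in the gas phase, for geometries and harmonic frequencies too; in this class one molecule passes through the saddle point. The zero-point energy is the vibrational energy left at absolute zero; the saddle point's share less the starting point's is added to the electronic barrier. This step's barrier: 90.0 kcal/mol in electronic energy, 83.0 kcal/mol with zero-point energy; the correction is -7.0 kcal/mol. 64 steps of the class are counted: their median correction is -6.6 kcal/mol, and four of five run from -7.0 kcal/mol to -6.3 kcal/mol; this step's correction lies at the lower end of that range. The rule to carry over: electronic barrier less 6.6 kcal/mol gives the barrier with zero-point energy, within 0.4 kcal/mol for at least four in five counted steps. Here: 83.4 kcal/mol with the median correction, 83.0 kcal/mol by the calculation: 0.4 kcal/mol apart, inside the margin.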